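Notes to self on this cycloaddition, forecast against calculation. What the forecaster could see: the two drawn reactants, the drawn product, the list of bonds that change, and the method to be used. What it could not see: any energy, any length, any bond order.

The reaction as drawn is `CC(=O)[N-:2][N+:5](C)=[CH2:8].C/[CH:7]=[CH:4]/C=O>>CC(=O)[N:2]1[N:5](C)[CH2:8][C@H:7](C)[C@H:4]1C=O`. To fix names, partner A is `[CH2:8]=[N+:5](C)[N-:2]C(C)=O`, which bears N2, N5 and C8, and partner B is `C/[CH:7]=[CH:4]/C=O`, which bears C4 and C7. Reading the drawing: N2 carries the formal negative charge and an acetyl group, N5 carries the formal positive charge and a methyl group, and C8 is the methylene end. In the other molecule C7 bears a methyl group and C4 bears the aldehyde group. C8-C7 forms and N2-C4 forms, and a ring of five atoms results, containing both nitrogens. The drawn double bond C8-N5 drops to a single bond, and C7-C4 drops to a single bond as well. The shape on file for the saddle point is endo, with the enal s-cis.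

Now the forecast, retold briefly. The forecaster reasoned that the acetyl group would spread the negative charge of N2 into its carbonyl, so that N2 would be the less reactive end of the three-atom unit. It reasoned, mistakenly, that C8 would therefore carry the nucleophilic character; in an azomethine imine such as partner A, the nucleophilic end is the terminal nitrogen, N2. The forecaster thought that C7 would be the electron-poor carbon of the enal, and that C4 would be the richer one by contrast. From that match it expected C8-C7 to be the more developed contact at the saddle point, and it expected N2-C4 to stay long. The methyl group on C7 was expected to stretch the C8-C7 contact somewhat. For the energy, the forecaster judged both molecules to be reactive of their kind, so the climb should be an easy one. The forecaster argued that the two molecules would be polarized toward each other and that the reaction should release energy, so the saddle point should come early, with both contacts still long.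

On to the optimised saddle point, geometry before energy. It has a single imaginary frequency of 410i cm-1. At the carbon-carbon contact the structure shows a C8-C7 distance of 2.02 Å at the transition state, against a C8-C7 distance of 1.55 Å at the product end of the path. The blind forecast of 2.15 Å for C8-C7 at the transition state is 0.13 Å longer than the calculated value and counts as a hit. At the nitrogen end I find an N2-C4 distance of 2.53 Å, and for reference an N2-C4 distance of 1.47 Å at the product end of the path. For that second contact, the blind forecast of 2.55 Å for N2-C4 at the transition state is 0.02 Å longer than the calculated value and counts as a hit.

How is the motion across the saddle shared out between the two contacts? In the mode, C8-C7 makes up 93% of the stretching of the two forming bonds in the imaginary mode.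

How far have the bonds come? A convention to note down for this: by bond order is meant the Wiberg bond order in the IAO basis, by charge the IAO charge, at B3LYP-D3(BJ)/def2-SVP. On that scale, the bond order of C8-C7 at the transition state, 0.48, is larger than that of N2-C4, 0.15. The other two changing bonds appear as C8-N5 with a bond order of 1.30 at the transition state and C7-C4 with a bond order of 1.41. Expressed as progress, C8-C7 stands at 49% of its change in bond order, while N2-C4 stands at 16% of its change in bond order. Averaged, the two forming bonds have made 32% of their change in bond order on average. Position of the saddle along the path: the blind forecast that the transition state would be early holds: the saddle point is early. Also worth keeping: along the path the bonds change in one stage.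

Charge flow and orbitals, for my own later use. Between the fragments, partner A has given up 0.12 e of charge at the transition state. On the orbital side, the gap from the HOMO of partner B to the LUMO of partner A at B3LYP-D3(BJ)/def2-SVP, 5.4 eV, is larger than the gap from the HOMO of partner A to the LUMO of partner B at B3LYP-D3(BJ)/def2-SVP, 4.5 eV.

Energies come at the end. Convention for these: the level is ωB97M-V/def2-TZVP//B3LYP-D3(BJ)/def2-SVP in the gas phase and the energies are given in electronic energy, unless something else is named; a barrier is counted from the separated molecules. The overall change is a reaction energy of -46.2 kcal/mol in electronic energy between the separate, relaxed molecules of the two sides at ωB97M-V/def2-TZVP//B3LYP-D3(BJ)/def2-SVP in the gas phase. Splitting the climb into parts, the 14.5 kcal/mol of electronic energy to distort partner A, the 11.5 kcal/mol of electronic energy to distort partner B and the electronic interaction energy of -26.1 kcal/mol between them add up to the barrier of -0.1 kcal/mol in electronic energy above the separated molecules at B3LYP-D3(BJ)/def2-SVP in the gas phase. For the media, going from the gas phase to a conductor-like polarizable continuum model of toluene at B3LYP-D3(BJ)/def2-SVP, in electronic energy, raises the barrier, counted from the separated molecules, by 2.2 kcal/mol. Likewise, going from the gas phase to a conductor-like polarizable continuum model of acetonitrile at B3LYP-D3(BJ)/def2-SVP, in electronic energy, raises the barrier, counted from the separated molecules, by 4.3 kcal/mol. Two other triple-zeta checks on the same geometry: one yields a barrier of 5.7 kcal/mol in electronic energy above the separated molecules at B3LYP-D3(BJ)/def2-TZVP//B3LYP-D3(BJ)/def2-SVP in the gas phase. The other yields a barrier of 6.7 kcal/mol in electronic energy above the separated molecules at M06-2X/def2-TZVP//B3LYP-D3(BJ)/def2-SVP in the gas phase. The reference value for these notes is a barrier of 6.4 kcal/mol in electronic energy above the separated molecules at ωB97M-V/def2-TZVP//B3LYP-D3(BJ)/def2-SVP in the gas phase. The blind forecast of 9.0 kcal/mol for the barrier in electronic energy above the separated molecules at ωB97M-V/def2-TZVP//B3LYP-D3(BJ)/def2-SVP in the gas phase lies 2.6 kcal/mol over the calculated value.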